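Start with the bonds, by their labels: which are made and which are broken in `O=[S@@:6]1[CH2:8][C:2](c2ncco2)=[CH:9][CH2:4][O:5]1>>O=[S:6]=[O:5].c1coc([C:2](=[CH2:8])[CH:9]=[CH2:4])n1`? As drawn, from left to right, this step is a retro-hetero-Diels-Alder loss of sulfur dioxide from a sultine to a diene.

You break two bonds, C8-S6 and C4-O5, and you join no pair of atoms that stood apart on the left. What do you have on that side? One molecule, a six-membered ring that runs S6, C8, C2, C9, C4, O5 and back to S6. S6 is a stereocentre as drawn and carries one further oxygen outside the ring. C8 and C4 are methylene carbons, C9 bears one hydrogen, and C2 bears an oxazole ring, attached through the carbon that lies between its oxygen and its nitrogen. The ring double bond joins C2 and C9.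

And on the right? You have two molecules. Sulfur dioxide holds S6, O5 and the outer oxygen. The diene is the open chain C8, C2, C9, C4, with the oxazole ring on C2 and methylene ends at C8 and C4. What is new there? C8-C2 rises to a double bond, C9-C4 rises to a double bond, and O5-S6 rises to a double bond, while C2-C9 drops to a single bond.

The geometries come from B3LYP-D3(BJ)/def2-SVP and stay the same at both levels; reaction energies are differences between the separate, relaxed molecules of the two sides; electronic energies in the gas phase are used throughout. For this step the calculation gives a reaction energy of 18.1 kcal/mol at B3LYP-D3(BJ)/def2-SVP and of 8.2 kcal/mol at B3LYP-D3(BJ)/def2-TZVP: a shift of -9.9 kcal/mol. For this class (326 counted steps), the shift has a median of -10.8 kcal/mol, eight of ten from -11.6 kcal/mol to -10.1 kcal/mol; this step, one of those counted, lies over that span. With a further step of this class in hand, the reaction energy at B3LYP-D3(BJ)/def2-TZVP is estimated as the one at B3LYP-D3(BJ)/def2-SVP less 10.8 kcal/mol, allowing 0.8 kcal/mol (how far that span reaches from its median); the margin is on the shift between the two levels alone, not on how accurate either level is. This step by the rule: 18.1 kcal/mol less 10.8 kcal/mol comes to 7.3 kcal/mol, against 8.2 kcal/mol at B3LYP-D3(BJ)/def2-TZVP; the two values lie 0.9 kcal/mol apart, outside the margin.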